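`CS[c:3]1o[cH:2][cH:7][cH:9]1.C1CC1[CH:5]=[O:6]`

The question is which quantity goes along with the barrier when the group on C3 of a furan is varied in its addition to `[O:6]=[CH:5]C1CC1`.

In all four members C3 is a ring carbon next to the furan oxygen and carries the varied group. C2 is the other ring carbon next to that oxygen, and it carries a hydrogen. C5 is the aldehyde carbon and bears the cyclopropyl ring, and O6 is the aldehyde oxygen. The varied group therefore sits directly on a carbon that takes up a new bond. Two bonds form: C2-C5 and C3-O6. C5-O6 drops to a single bond, C7-C9 rises to a double bond, and C2-C7 and C9-C3 drop to single bonds. At the transition state the reacting atoms form a ring of six atoms in every member. For the methylthio member the whole change is `CS[c:3]1o[cH:2][cH:7][cH:9]1.C1CC1[CH:5]=[O:6]>>CS[C@:3]12O[C@H:2]([CH:7]=[CH:9]1)[C@@H:5](C1CC1)[O:6]2`.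

The four furans are `CS[c:3]1[cH:9][cH:7][cH:2]o1` for the methylthio member, `Br[c:3]1[cH:9][cH:7][cH:2]o1` for the bromo member, `Cl[c:3]1[cH:9][cH:7][cH:2]o1` for the chloro member and `CO[c:3]1[cH:9][cH:7][cH:2]o1` for the methoxy member. As drawn they fall into two pairs. In the methylthio and methoxy members C3 is bonded to a sulfur or oxygen atom that carries a methyl group. In the bromo and chloro members C3 is bonded to a lone halogen atom.

The forecaster reasoned that the furan would give electrons to the aldehyde. It pictured positive character collecting at C3 in the transition state. It reasoned that a group able to feed a lone pair into C3 would lower the barrier. The forecaster expected the methoxy group to do this best and to give the lowest barrier. The methylthio group should come second because its overlap with carbon would be poorer. The two halogens should donate only weakly, and the forecaster expected them to give the highest barriers. The forecaster judged that chloro would sit just below bromo because the chlorine atom would be the smaller.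

The energies need a convention: barriers are counted from the separated molecules; unless something else is named they are given in electronic energy, in the gas phase, at ωB97M-V/def2-TZVP//B3LYP-D3(BJ)/def2-SVP. The blind forecast that the barriers would rise in the order the methoxy member, the methylthio member, the chloro member and the bromo member holds as far as the calculation tells them apart: in rising order of the barrier in electronic energy above the separated molecules at ωB97M-V/def2-TZVP//B3LYP-D3(BJ)/def2-SVP in the gas phase: the methoxy member, 18.6 kcal/mol; the methylthio member, 24.3 kcal/mol; the chloro member, 27.0 kcal/mol, and the bromo member, 27.7 kcal/mol, about the same. Those four values enclose a range of 9.1 kcal/mol between the lowest and the highest value of the barrier in electronic energy above the separated molecules at ωB97M-V/def2-TZVP//B3LYP-D3(BJ)/def2-SVP in the gas phase in the series. Beside it stands a range of 10.0 kcal/mol between the lowest and the highest value of the barrier in electronic energy above the separated molecules at B3LYP-D3(BJ)/def2-SVP in the gas phase in the series.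

What of the reaction energy, member by member? The calculation has a reaction energy for the methylthio member of 3.1 kcal/mol in electronic energy between the separate, relaxed molecules of the two sides at ωB97M-V/def2-TZVP//B3LYP-D3(BJ)/def2-SVP in the gas phase. The next furan brings a reaction energy for the bromo member of 2.2 kcal/mol in electronic energy between the separate, relaxed molecules of the two sides at ωB97M-V/def2-TZVP//B3LYP-D3(BJ)/def2-SVP in the gas phase. With chlorine on C3 comes a reaction energy for the chloro member of 1.6 kcal/mol in electronic energy between the separate, relaxed molecules of the two sides at ωB97M-V/def2-TZVP//B3LYP-D3(BJ)/def2-SVP in the gas phase. The methoxy group on C3 brings a reaction energy for the methoxy member of -3.5 kcal/mol in electronic energy between the separate, relaxed molecules of the two sides at ωB97M-V/def2-TZVP//B3LYP-D3(BJ)/def2-SVP in the gas phase.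

Now the transition states themselves. Bond orders are Wiberg bond orders in the IAO basis and charges are IAO charges, at B3LYP-D3(BJ)/def2-SVP. Take the new carbon-carbon bond. C2-C5 has made 70% of its change in bond order at the transition state of the methylthio member, and C2-C5 has made 64% of its change in bond order at the transition state of the bromo member. For the other two, C2-C5 has made 63% of its change in bond order at the transition state of the chloro member, and C2-C5 has made 65% of its change in bond order at the transition state of the methoxy member. The other new bond is C3-O6. In rising order of the share of its change in bond order that C3-O6 has made at the transition state: the methoxy member, 30%; the methylthio member, 36%, and the chloro member, 38%, and the bromo member, 39%, about the same. Inside each member the two new bonds can be set side by side: at the transition state of the methylthio member, C3-O6 is less advanced than C2-C5, and C2-C5 is further along than C3-O6 at the transition state of the bromo member. Likewise C2-C5 is further along than C3-O6 at the transition state of the chloro member, and at the transition state of the methoxy member, C3-O6 is less advanced than C2-C5. The transition state is central in all four members.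

Now the charge on C3. In rising order of the charge on C3 at the transition state: the methylthio member, 0.17 e; the bromo member, 0.22 e; the chloro member, 0.27 e; the methoxy member, 0.48 e. Does the charge on C3 go along with the barrier?

Among the four members, in three of the five pairs that differ in both, the lower barrier in electronic energy above the separated molecules at ωB97M-V/def2-TZVP//B3LYP-D3(BJ)/def2-SVP in the gas phase goes with the more positive charge on C3 at the transition state, in the other two with the less positive: the two do not go one way together.

Next comes O6, the aldehyde oxygen. The calculation places a charge of -0.53 e on O6 at the transition state of the methylthio member and a charge of -0.49 e on O6 at the transition state of the bromo member. The other two carry a charge of -0.49 e on O6 at the transition state of the chloro member and a charge of -0.55 e on O6 at the transition state of the methoxy member. And the charge on O6 at the transition state, does it go along with the barrier?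

Among the four members, in every pair that differs in both, the lower barrier in electronic energy above the separated molecules at ωB97M-V/def2-TZVP//B3LYP-D3(BJ)/def2-SVP in the gas phase goes with the more negative charge on O6 at the transition state; in one further pair the barrier differs though that charge does not.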